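The reaction as drawn is `CSc1ccc([N:6]=[N+:2]=[N-:3])cc1.C[C:7]#[C:1]Br>>CSc1ccc(-[n:6]2[n:2][n:3][c:1](Br)[c:7]2C)cc1`. As drawn, from left to right, this step is a 1,3-dipolar cycloaddition of an azide to an alkyne.

Start with what sits at the atoms that take part. On the left stands an aryl azide: a benzene ring with a chain of three nitrogens on one carbon and a methylthio group on the carbon straight across the ring. N6 is the nitrogen joined to that benzene ring. N2, in the middle of the chain, carries the formal plus charge. N3, at the free end, carries the formal minus charge and bears no substituent. The partner is a three-carbon alkyne, with C7 and C1 joined by the triple bond. C7 carries a methyl group, and C1 carries a bromine atom.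

Two bonds form in this step. N6 joins the methyl-bearing carbon in the new bond N6-C7, and N3 joins the bromine-bearing carbon in the new bond N3-C1. Three drawn bonds of the starting molecules also change their character: N6-N2 and N2-N3 are double in the azide, C7-C1 is triple in the alkyne, and each is written as an aromatic ring bond on the right. What is new in the product is a five-membered ring of three nitrogens and two carbons, with no formal charges. In it N6 bears the aryl group, C7 the methyl group and C1 the bromine.

One level throughout, B3LYP-D3(BJ)/def2-SVP, gas phase, geometries and harmonic frequencies included; in this class two molecules meet at the saddle point; each barrier is taken from the separated molecules. The zero-point energy is the vibrational energy left at absolute zero; the saddle point's share less the starting point's is added to the electronic barrier. This step's barrier: 15.9 kcal/mol in electronic energy, 16.5 kcal/mol with zero-point energy; the correction is +0.6 kcal/mol. The class is counted over 177 steps: their median correction is +0.7 kcal/mol, and four in five of them fall between +0.5 kcal/mol and +0.9 kcal/mol; the step told here lies inside that range. The rule to carry over: electronic barrier plus 0.7 kcal/mol gives the barrier with zero-point energy, within 0.2 kcal/mol for at least four in five counted steps. On this step the rule predicts 16.6 kcal/mol, the calculation finds 16.5 kcal/mol, 0.1 kcal/mol away, inside the margin.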